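`COC/[C:2](=[N:1]\C)[CH-:6][N+:8]#[C:9]c1ccccc1`

Look at one group on one carbon: C2 carries a methoxymethyl group in one member and an ethyl group in the other, and everything else stays as it is. Here is the methoxymethyl member as a labelled reaction: `COC/[C:2](=[N:1]\C)[CH-:6][N+:8]#[C:9]c1ccccc1>>COC[c:2]1[n:1](C)[c:9](-c2ccccc2)[n:8][cH:6]1`. And here is the ethyl reactant, with the same labels: `CC/[C:2]([CH-:6][N+:8]#[C:9]c1ccccc1)=[N:1]\C`.

What can you read off the drawing? N1 carries a methyl group and a double bond to C2. C2 is joined to C6, which has a formal negative charge. C6 is joined to N8, which has a formal positive charge, and N8 is tied to C9 by a triple bond. C9 carries the phenyl ring. One bond forms, C9-N1, and it closes a ring of five atoms: C2, C6, N8, C9 and N1. Along the way, C2-N1 drops to a single bond, N8-C9 drops from a triple to a double bond and C6-C2 gains double-bond character.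

Where does the change sit? On C2, which neither gains nor loses a bond as drawn, but stands next to N1, an end of the new bond. The attached carbon is a methylene in both groups. In the methoxymethyl group an oxygen bearing a methyl group comes next; in the ethyl group a methyl group comes next directly.

You now have three questions. Does a change at this position touch the barrier? Does it touch the new bond at the transition state? Does it touch the energy of the whole step?

Start with the barrier. Here the level is ωB97M-V/def2-TZVP//B3LYP-D3(BJ)/def2-SVP in the gas phase, energies are told in electronic energy and a barrier is measured from the reactant at its lowest located minimum, save where something else is named. Going from the methoxymethyl member to the ethyl member raises the barrier in electronic energy above the reactant at its lowest located minimum at ωB97M-V/def2-TZVP//B3LYP-D3(BJ)/def2-SVP in the gas phase by 1.9 kcal/mol, from 1.8 kcal/mol to 3.7 kcal/mol.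

Now put the two transition states side by side. When you ask how far a bond has come, by bond order is meant the Wiberg bond order in the IAO basis, at B3LYP-D3(BJ)/def2-SVP. Where on the path does each saddle point stand? The transition state is early in both members. The forming bond is the place to look, so how long is it at each saddle point? C9-N1 at the transition state of the methoxymethyl member, 2.75 Å, and that bond at the transition state of the ethyl member, 2.73 Å, are about the same.

Where does each step end? The methoxymethyl member arrives at `COCc1cnc(-c2ccccc2)n1C`, and the ethyl member arrives at `CCc1cnc(-c2ccccc2)n1C`. For these two ends, the reaction energy in electronic energy between the reactant and the product, each at its lowest located minimum at ωB97M-V/def2-TZVP//B3LYP-D3(BJ)/def2-SVP in the gas phase for the methoxymethyl member, -69.8 kcal/mol, is lower than that for the ethyl member, -66.1 kcal/mol.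

One closing pair of barriers stands beside the first: the barrier in electronic energy above the reactant at its lowest located minimum at B3LYP-D3(BJ)/def2-SVP in the gas phase for the methoxymethyl member, 1.9 kcal/mol, and that for the ethyl member, 2.1 kcal/mol, are about the same.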